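`[N-:5]=[N+:4]=[O:7].CO[C:9]1=[CH:2]CCCC1`

The bonds at stake are O7-C9, N5-C2, O7-N4 and C9-C2, in this reaction: `[N-:5]=[N+:4]=[O:7].CO[C:9]1=[CH:2]CCCC1>>CO[C@:9]12CCCC[C@H:2]1[N:5]=[N:4][O:7]2`.

The step drawn here, read from left to right, is a 1,3-dipolar cycloaddition of nitrous oxide to an alkene.

What are the two molecules? Nitrous oxide is a chain of three atoms, N5, N4 and O7, drawn with two double bonds. N5 carries a formal negative charge and N4 a formal positive charge. The other molecule is a methoxy-substituted cyclohexene: a six-membered carbon ring with one double bond, C9-C2.

What sits at the reacting atoms? C9 bears the methoxy group and a ring methylene, and it has no hydrogen. C2 bears one hydrogen and a ring methylene. The two ends of the alkene are therefore different, and so are the two ends of nitrous oxide, O7 and N5.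

Which end goes to which? O7 bonds to the methoxy-bearing C9, and N5 bonds to the hydrogen-bearing C2.

What happens to the bonds already present? No bond is broken outright. O7-N4 drops to a single bond, and C9-C2 drops to a single bond. The two nitrogens are joined by a double bond as drawn on both sides of the reaction. At the saddle point the reacting atoms form a ring of five atoms.

What is new in the product? A five-membered ring of C9, O7, N4, N5 and C2 now shares the C9-C2 bond with the carbon ring. C9 bears the methoxy group and O7, C2 bears its hydrogen and N5, and both are stereocentres as drawn. The formal charges are gone.

Geometries from B3LYP-D3(BJ)/def2-SVP; on them electronic energies in the gas phase, barriers from the separated molecules.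

This step's barrier is 22.9 kcal/mol at B3LYP-D3(BJ)/def2-SVP and 26.4 kcal/mol at B3LYP-D3(BJ)/def2-TZVP: it moves by +3.5 kcal/mol.

Among the 75 steps of its class computed alike the median move is +3.5 kcal/mol; between +3.0 kcal/mol and +4.0 kcal/mol lie eight of ten: this step lies inside that span.

The barrier at B3LYP-D3(BJ)/def2-SVP with the class's median added came within 0.5 kcal/mol of the barrier at B3LYP-D3(BJ)/def2-TZVP in eight of ten or more of these steps: allow for as much on a next step of the class.

For this step too the sum came within the allowance: 26.4 kcal/mol, 0.0 kcal/mol from its barrier at B3LYP-D3(BJ)/def2-TZVP.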